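`CC(=O)[C:3]#[N+:4][O-:8].CO[CH:1]=[CH2:7]`

Student: How high is the barrier of this cycloaddition, and what does the number depend on?

Tutor: Look at the bonds to be made. C3-C1 forms and O8-C7 forms; these are the two new bonds as drawn. The reactants are `CC(=O)[C:3]#[N+:4][O-:8]` and `CO[CH:1]=[CH2:7]`. In the former, C3 carries the acetyl group and is joined to N4, which bears a formal positive charge, and N4 is joined to O8, which bears the formal negative charge. In the latter, C1 carries the methoxy group and C7 is the methylene end. The product is `CO[C@@H:1]1[C:3](C(C)=O)=[N:4][O:8][CH2:7]1`. In it C3-N4 drops to a double bond and C1-C7 drops to a single bond. C3, N4 and O8 come from one molecule, C1 and C7 from its partner. At the saddle point the reacting atoms form a ring of five atoms.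

The structures give us the bonds; they give us no energy. For that we need a convention: energies are given in electronic energy at B3LYP-D3(BJ)/def2-SVP in the gas phase, unless something else is named, and a barrier is counted from the separated molecules. The saddle point and the minima on both sides were optimised at B3LYP-D3(BJ)/def2-SVP, and every other level named below is a single point on those structures.

How high is the climb at the level that found the structures? The calculation gives a barrier of 11.5 kcal/mol in electronic energy above the separated molecules at B3LYP-D3(BJ)/def2-SVP in the gas phase. What lies on the far side? The ring closure comes with a reaction energy of -41.5 kcal/mol in electronic energy between the separate, relaxed molecules of the two sides at B3LYP-D3(BJ)/def2-SVP in the gas phase.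

What is the share of the dispersion term in that barrier? Here, at B3LYP-D3(BJ)/def2-SVP, in electronic energy, the D3(BJ) dispersion term lowers the barrier, counted from the separated molecules, by 7.1 kcal/mol. The single point that leaves the term out yields a barrier of 18.6 kcal/mol in electronic energy above the separated molecules at B3LYP/def2-SVP//B3LYP-D3(BJ)/def2-SVP in the gas phase.

What does another basis set give, again with the dispersion term left out? The answer is a barrier of 16.6 kcal/mol in electronic energy above the separated molecules at B3LYP/6-31G(d)//B3LYP-D3(BJ)/def2-SVP in the gas phase. Against the level of the structures, in electronic energy in the gas phase, the change from B3LYP-D3(BJ)/def2-SVP to B3LYP/6-31G(d)//B3LYP-D3(BJ)/def2-SVP raises the barrier, counted from the separated molecules, by 5.1 kcal/mol.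

The remaining level has a barrier of 14.6 kcal/mol in electronic energy above the separated molecules at PBE0-D3(BJ)/def2-TZVP//B3LYP-D3(BJ)/def2-SVP in the gas phase. Its product side shows a reaction energy of -45.2 kcal/mol in electronic energy between the separate, relaxed molecules of the two sides at PBE0-D3(BJ)/def2-TZVP//B3LYP-D3(BJ)/def2-SVP in the gas phase. As for the barrier, in electronic energy in the gas phase, the change from B3LYP-D3(BJ)/def2-SVP to PBE0-D3(BJ)/def2-TZVP//B3LYP-D3(BJ)/def2-SVP raises the barrier, counted from the separated molecules, by 3.1 kcal/mol.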